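A: Across `CC(=O)[C@@]1(C)C[C@H:2]2[C:3](=O)[O:8][C@@H:5]1[CH:7]=[CH:4]2>>O=[C:3]=[O:8].CC(=O)[C@@]1(C)C[CH:2]=[CH:4][CH:7]=[CH:5]1`, two bonds break, C2-C3 and C5-O8. No new bond joins atoms that were apart in the reactant. C2-C4 rises to a double bond, and so does C7-C5. C4-C7 drops to a single bond. O8-C3 rises to a double bond.

B: Read the reactant for me. What links C2 and C5?

A: Three bridges. One is C3 with O8, the ester bridge. One is C4 with C7, the alkene. The third holds the methylene carbon on C2 and, next to C5, the carbon that bears the acetyl and methyl groups.

B: And with C2-C3 and C5-O8 gone?

A: C3 and O8 leave with the carbonyl oxygen of C3 as `O=C=O`. The other two bridges remain as one ring of six carbons, `CC(=O)[C@]1(C)C=CC=CC1`.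

As drawn, from left to right, this step is a retro-Diels-Alder loss of carbon dioxide from the bicyclic adduct of a 2-pyrone and an alkene.

B: Where was the saddle point found?

A: The saddle point and the minima on both sides were optimised at B3LYP-D3(BJ)/def2-SVP. Every other level here is a single point on those structures.

B: Then there are two open questions. How high is the saddle point above the reactant, and how far does that number differ from level to level?

A: Unless something else is named, an energy here is an electronic energy at B3LYP-D3(BJ)/def2-SVP in the gas phase and a barrier is counted from the reactant at its lowest located minimum. Start with the change of basis set alone: from B3LYP-D3(BJ)/def2-SVP to B3LYP-D3(BJ)/6-31G(d)//B3LYP-D3(BJ)/def2-SVP the barrier, counted from the reactant at its lowest located minimum, moves by 0.7 kcal/mol: the two values count as about the same; both barriers are in electronic energy in the gas phase.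

B: And the level with another functional and another basis set?

A: From B3LYP-D3(BJ)/def2-SVP to M06-2X/def2-TZVP//B3LYP-D3(BJ)/def2-SVP the barrier, counted from the reactant at its lowest located minimum, rises by 7.6 kcal/mol; both barriers are in electronic energy in the gas phase.

B: Those are the shifts. What are the barriers themselves?

A: Keeping the structures of the saddle point and of the minima on both sides as B3LYP-D3(BJ)/def2-SVP gave them, the barrier in electronic energy above the reactant at its lowest located minimum in the gas phase is 31.2 kcal/mol at B3LYP-D3(BJ)/def2-SVP, 30.5 kcal/mol at B3LYP-D3(BJ)/6-31G(d) and 38.8 kcal/mol at M06-2X/def2-TZVP.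

B: One thing remains, the two ends of the step. How do the reactant and the separate molecules of carbon dioxide and the six-membered ring compare in energy?

A: The level of the geometry gives a reaction energy of -3.6 kcal/mol in electronic energy between the separate, relaxed molecules of the two sides at B3LYP-D3(BJ)/def2-SVP in the gas phase. With the other basis set comes a reaction energy of -2.2 kcal/mol in electronic energy between the separate, relaxed molecules of the two sides at B3LYP-D3(BJ)/6-31G(d)//B3LYP-D3(BJ)/def2-SVP in the gas phase. The third level gives a reaction energy of -4.0 kcal/mol in electronic energy between the separate, relaxed molecules of the two sides at M06-2X/def2-TZVP//B3LYP-D3(BJ)/def2-SVP in the gas phase.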